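`Br[c:4]1o[cH:2][cH:1][cH:7]1.O=C[C:8](Cl)=[CH2:6]`

Notes to self on the ring of six reacting atoms at the saddle point: C4, C7, C1, C2 from the furan, then C6 and C8 from the alkene. The transition state is endo and the aldehyde partner is s-cis.

The diene is `Br[c:4]1o[cH:2][cH:1][cH:7]1`, with bromine on C4 and the ring oxygen joining C4 and C2. The other partner is `O=C[C:8](Cl)=[CH2:6]`, where C8 carries both chlorine and the aldehyde group and C6 is the methylene end. The product is `O=C[C@:8]1(Cl)[C@@:4]2(Br)O[C@H:2]([CH:1]=[CH:7]2)[CH2:6]1`.

Reading off the drawings: C4-C8 forms and C2-C6 forms. C4-C7 drops to a single bond, C1-C2 drops to a single bond, and C8-C6 drops to a single bond. C7-C1 rises to a double bond. The oxygen stays bonded to C4 and C2, so it ends up as the bridge of the bicycle. C4 in the product holds bromine, oxygen, C7 and C8; its neighbour C8 holds chlorine, the aldehyde carbon and C6.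

All stationary points were optimised once; every other level is a single point on those structures. Convention for these notes: the level is B3LYP-D3(BJ)/def2-SVP in the gas phase and the energies are given in electronic energy, unless something else is named; a barrier is counted from the separated molecules.

How high is the barrier at the geometry's own level, and where does the product lie? The calculation finds a barrier in electronic energy above the separated molecules at B3LYP-D3(BJ)/def2-SVP in the gas phase that comes to 9.5 kcal/mol. Alongside it stands a -9.6 kcal/mol reaction energy in electronic energy between the separate, relaxed molecules of the two sides at B3LYP-D3(BJ)/def2-SVP in the gas phase.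

What does the other basis set give with the method otherwise kept? Here I get a barrier in electronic energy above the separated molecules at B3LYP-D3(BJ)/6-31G(d)//B3LYP-D3(BJ)/def2-SVP in the gas phase that comes to 9.1 kcal/mol. For the shift, going from B3LYP-D3(BJ)/def2-SVP to B3LYP-D3(BJ)/6-31G(d)//B3LYP-D3(BJ)/def2-SVP, in electronic energy in the gas phase, moves the barrier, counted from the separated molecules, by 0.4 kcal/mol, which counts as about the same. The step itself comes out with a -11.4 kcal/mol reaction energy in electronic energy between the separate, relaxed molecules of the two sides at B3LYP-D3(BJ)/6-31G(d)//B3LYP-D3(BJ)/def2-SVP in the gas phase.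

Next, the level whose name lacks the correction term. The single points yield a barrier in electronic energy above the separated molecules at B3LYP/6-31G(d)//B3LYP-D3(BJ)/def2-SVP in the gas phase that comes to 19.0 kcal/mol. Going from B3LYP-D3(BJ)/def2-SVP to B3LYP/6-31G(d)//B3LYP-D3(BJ)/def2-SVP, in electronic energy in the gas phase, raises the barrier, counted from the separated molecules, by 9.5 kcal/mol. For the product side there is a -1.0 kcal/mol reaction energy in electronic energy between the separate, relaxed molecules of the two sides at B3LYP/6-31G(d)//B3LYP-D3(BJ)/def2-SVP in the gas phase.

Finally the remaining level, back on the geometry's basis set. The computed result is a barrier in electronic energy above the separated molecules at PBE0-D3(BJ)/def2-SVP//B3LYP-D3(BJ)/def2-SVP in the gas phase that comes to 7.3 kcal/mol. With it comes a -18.0 kcal/mol reaction energy in electronic energy between the separate, relaxed molecules of the two sides at PBE0-D3(BJ)/def2-SVP//B3LYP-D3(BJ)/def2-SVP in the gas phase. Going from B3LYP-D3(BJ)/def2-SVP to PBE0-D3(BJ)/def2-SVP//B3LYP-D3(BJ)/def2-SVP, in electronic energy in the gas phase, lowers the barrier, counted from the separated molecules, by 2.3 kcal/mol.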